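Let us begin with what the forecaster could see: the structures, the bonds that change, the level and the medium. It could see no number of the calculation. We put the step on the board as drawn, `C[C:6](/[CH:3]=[N:2]/c1ccc(-c2ccccn2)cc1)=[N+:1]=[N-:7]>>C[c:6]1[cH:3][n:2](-c2ccc(-c3ccccn3)cc2)[n:7][n:1]1`. As drawn, from left to right, this step is a ring closure of an alpha-diazoimine to a 1,2,3-triazole.

We read the left side first. C6 carries a methyl group and is joined to C3, and it is also the carbon of the diazo group, with N1 as the inner nitrogen and N7 at the end of the chain. C3 is the imine carbon, double-bonded to N2, and N2 bears the aryl ring with its pyridyl substituent. The triazole on the right has five ring atoms. As drawn, one bond forms, N2-N7, and nothing breaks.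

The forecaster pictured the lone pair on N2 attacking N7. It reasoned that the chain would bring these two atoms near each other by rotation about C3-C6. The forecaster thought the aryl group on N2 would weaken that lone pair slightly, but that it would leave the attack open. From these structures the forecaster guessed a value for the barrier. It also guessed a length for N2-N7 at the transition state, and it judged that the transition state would be central.

Now we turn to the calculation. Before any energy, we fix our convention: barriers are counted from the minimum at the reactant end of the path; unless something else is named they are given in electronic energy, in the gas phase, at ωB97M-V/def2-TZVP//B3LYP-D3(BJ)/def2-SVP.

How high is the climb? The calculation arrives at an 8.9 kcal/mol barrier in electronic energy above the minimum at the reactant end of the path at ωB97M-V/def2-TZVP//B3LYP-D3(BJ)/def2-SVP in the gas phase. The blind forecast of 13.0 kcal/mol for the barrier in electronic energy above the minimum at the reactant end of the path at ωB97M-V/def2-TZVP//B3LYP-D3(BJ)/def2-SVP in the gas phase was 4.1 kcal/mol too high.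

Past the saddle point the path runs on to the triazole, and the calculation closes it with a reaction energy of -26.2 kcal/mol in electronic energy between the minima at the two ends of the path at ωB97M-V/def2-TZVP//B3LYP-D3(BJ)/def2-SVP in the gas phase.

The new ring bond comes next. The product has N2-N7 at 1.35 Å at the product end of the path. The optimised transition state has N2-N7 at 2.30 Å at the transition state. The forecast of 2.05 Å for N2-N7 was 0.25 Å too short.

We need one more convention on the board: bond orders are Wiberg bond orders in the IAO basis and charges are IAO charges, at B3LYP-D3(BJ)/def2-SVP.

Take the two atoms of the new bond, N2 and N7. The reactant carries a charge of -0.30 e on N2 at the reactant end of the path and a charge of -0.08 e on N7. The transition state carries a charge of -0.27 e on N2 at the transition state and a charge of -0.04 e on N7.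

And the bonds themselves? The computed structure has a bond order of 0.29 for N2-N7, and N2-N7 has covered 19% of the way to its product bond order. In the same structure we read a bond order of 1.23 for C3-C6, a bond order of 1.63 for N2-C3 and a bond order of 2.23 for N1-N7.

What does the path look like as a whole? Along the path the bonds change in one stage. The blind forecast that the transition state would be central does not hold: this is an early transition state.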